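`CC(=O)[C:3]#[N+:5][O-:9].CN(C)/[CH:2]=[CH:8]/C#N`

An acetyl group sits on C3 of the nitrile oxide, and C3 is triply bonded to N5. N5 carries a positive formal charge and the terminal O9 a negative one. In the alkene, a dimethylamino group sits on C2 and a cyano group on C8. Each of these two carbons bears one hydrogen, and the two groups are drawn trans across the double bond. The reaction as drawn is `CC(=O)[C:3]#[N+:5][O-:9].CN(C)/[CH:2]=[CH:8]/C#N>>CC(=O)[C:3]1=[N:5][O:9][C@H:8](C#N)[C@H:2]1N(C)C`.

The step drawn here, read from left to right, is a 1,3-dipolar cycloaddition of a nitrile oxide to an alkene.

Which atoms meet? The two ends of the chain C3, N5, O9 pair with the two alkene carbons. C3 joins C2, the carbon with the dimethylamino group, and O9 joins C8, the carbon with the cyano group. N5 stays bonded to the same two atoms, C3 and O9.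

Which bonds change? C3-C2 forms, and so does O9-C8. C3-N5 drops to a double bond, and C2-C8 drops to a single bond. At the saddle point of this step the reacting atoms C3, N5, O9, C8 and C2 form a ring of five atoms.

Do the substituents take part? As drawn, the acetyl, cyano and dimethylamino groups keep all their own bonds and remain on the carbons that carried them.

What is new in the product? It holds a five-membered ring, closed by the two new bonds, with a carbon-nitrogen double bond in it and oxygen O9 as a ring member. C2 and C8 are now stereocentres, each with its hydrogen and its group. The formal charges on N5 and O9 are gone.

Geometries from B3LYP-D3(BJ)/def2-SVP; on them electronic energies in the gas phase, barriers from the separated molecules.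

From B3LYP/def2-SVP to B3LYP-D3(BJ)/def2-SVP this step's barrier goes from 20.3 kcal/mol to 11.3 kcal/mol: by -9.0 kcal/mol. The class's own record, 1,453 steps computed alike: a median move of -7.7 kcal/mol, eight of ten from -9.1 kcal/mol to -6.3 kcal/mol: this step lies inside that span. In eight of ten or more of these steps the class's median, added to the barrier at B3LYP/def2-SVP, gave the barrier at B3LYP-D3(BJ)/def2-SVP to within 1.4 kcal/mol: on a next step of the class computed alike allow for that much. For this step the sum is 12.6 kcal/mol and the barrier at B3LYP-D3(BJ)/def2-SVP 11.3 kcal/mol: 1.3 kcal/mol apart, within the allowance.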